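Two bonds have to be made in `Fc1c(F)c(F)c([N:1]=[N+:7]=[N-:5])c(F)c1F.C[C:2]1=[CH:4]C1>>C[C@@:2]12C[C@@H:4]1[N:1](c1c(F)c(F)c(F)c(F)c1F)[N:7]=[N:5]2`: N1-C4 and N5-C2. The drawing shows no bond lost outright. C4-C2 drops to a single bond, and N1-N7 drops to a single bond. The step drawn here, read from left to right, is a 1,3-dipolar cycloaddition of an azide to an alkene.

In the azide, N1 carries the pentafluorophenyl ring, N7 bears the formal positive charge, and N5, at the open end of the chain, bears the formal negative charge. In the alkene partner, C2 carries the methyl group and C4 carries a hydrogen, and both atoms belong to a three-membered carbon ring that survives into the product. In the product, N1 is bonded to C4, N5 is bonded to C2, and N7 stands between the two outer nitrogens. At the saddle point the reacting atoms N1, N7, N5, C2 and C4 form a ring of five atoms.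

That saddle point and the minima on both sides were optimised at B3LYP-D3(BJ)/def2-SVP, and every other level discussed here is a single point on those structures. How high is the barrier at the level of the geometry? What value does each single-point level give for this saddle point? And how far apart do those values lie?

For the energies that now enter, unless something else is named, barriers are counted from the separated molecules and given in electronic energy, in the gas phase, at B3LYP-D3(BJ)/def2-SVP. The optimised structures give a 7.6 kcal/mol barrier in electronic energy above the separated molecules at B3LYP-D3(BJ)/def2-SVP in the gas phase. The first single point, which keeps the basis set and changes the functional, gives an 8.1 kcal/mol barrier in electronic energy above the separated molecules at PBE0-D3(BJ)/def2-SVP//B3LYP-D3(BJ)/def2-SVP in the gas phase. The second single point gives a 12.6 kcal/mol barrier in electronic energy above the separated molecules at M06-2X/6-311+G(d,p)//B3LYP-D3(BJ)/def2-SVP in the gas phase.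

The two ends of the step form a separate question. For the overall change from azide and alkene partner to the product, the calculation finds a -51.6 kcal/mol reaction energy in electronic energy between the separate, relaxed molecules of the two sides at B3LYP-D3(BJ)/def2-SVP in the gas phase. The single points on those minima give a -59.5 kcal/mol reaction energy in electronic energy between the separate, relaxed molecules of the two sides at PBE0-D3(BJ)/def2-SVP//B3LYP-D3(BJ)/def2-SVP in the gas phase. The last of the three entries is a -54.5 kcal/mol reaction energy in electronic energy between the separate, relaxed molecules of the two sides at M06-2X/6-311+G(d,p)//B3LYP-D3(BJ)/def2-SVP in the gas phase.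

There remains the distance between the barriers, taken against the level of the geometry and in the order used above. Going from B3LYP-D3(BJ)/def2-SVP to PBE0-D3(BJ)/def2-SVP//B3LYP-D3(BJ)/def2-SVP, in electronic energy in the gas phase, moves the barrier, counted from the separated molecules, by 0.5 kcal/mol: the two values count as about the same. For the second single point, going from B3LYP-D3(BJ)/def2-SVP to M06-2X/6-311+G(d,p)//B3LYP-D3(BJ)/def2-SVP, in electronic energy in the gas phase, raises the barrier, counted from the separated molecules, by 5.0 kcal/mol.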